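What the forecaster could see: the two structures, the bonds that change, the level, the medium and what was asked. What it could not see: any number from the calculation, so every guess below was made blind.

The step, read from left to right: `CC(=O)C[S:7]C.N#C[CH2:2][Br:6]>>CC(=O)C[S@@+:7](C)[CH2:2]C#N.[Br-:6]`. The step drawn here, read from left to right, is a bimolecular alkylation of a sulfide by an alkyl halide to a sulfonium salt. Partner A is `C[S:7]CC(C)=O`, which bears S7, and partner B is `N#C[CH2:2][Br:6]`, which bears C2 and Br6.

Reading the drawing, S7 carries a methyl group and a methylene attached to the ketone carbon. C2 carries the cyano group and Br6. The S7-C2 bond forms and the C2-Br6 bond breaks, which leaves a sulfonium cation and bromide as the two products.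

The forecaster pictured the sulfur entering opposite the bromine. It reasoned that the cyano group should make C2 a much better target than an ordinary primary carbon. The forecaster expected bromide to be a good leaving group. It thought that the ketone would blunt the sulfur slightly, but it judged that the sulfur should remain a capable attacker. The forecaster also expected the medium to ease the separation of charge. From all this the forecaster inferred a figure for the barrier in free energy. It expected S7-C2 to be long and only partly made at the transition state. It also expected C2-Br6 to be stretched from its starting length. The forecaster reasoned that the cyano group would keep the two bond changes balanced, and it concluded that the transition state would be central.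

Now the calculation. The level is B3LYP-D3(BJ)/ma-def2-SVP (with p functions on hydrogen) in a conductor-like polarizable continuum model of acetonitrile and the energies are given in free energy (harmonic, 1 M), unless something else is named; a barrier is counted from the complex of the two partners; the geometries were optimised in that medium too.

Geometry comes first. The saddle point carries a single imaginary frequency of 416i cm-1, and the path runs in one stage. The new bond ends as S7-C2 measuring 1.84 Å at the product end of the path. The optimised transition state has S7-C2 measuring 2.44 Å at the transition state. The forecast of 2.45 Å for S7-C2 was 0.01 Å too long, which counts as a hit. For the bond that breaks, the path starts from C2-Br6 measuring 1.98 Å at the reactant end of the path and reaches C2-Br6 measuring 2.53 Å at the transition state. The forecast of 2.42 Å for C2-Br6 was 0.11 Å too short, which counts as a hit. Across the central carbon, the saddle point has an angle S7-C2-Br6 of 171° at the transition state.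

How far along are the two bonds? Charges are IAO charges and bond orders are Wiberg bond orders in the IAO basis. The saddle point shows a bond order of 0.40 for S7-C2 at the transition state and a bond order of 0.42 for C2-Br6. Put as progress, S7-C2 has covered 42% of the way to its product bond order, and C2-Br6 has covered 57% of the way to its product bond order. On average the two forming and breaking bonds stand at 49% of their change in bond order. The blind forecast that the transition state would be central holds: the transition state is central.

Where does the charge go? On the sulfur, the path runs from a charge of 0.07 e on S7 at the reactant end of the path to a charge of 0.37 e on S7 at the transition state. On the bromine, it runs from a charge of -0.05 e on Br6 at the reactant end of the path to a charge of -0.56 e on Br6 at the transition state. Counted per molecule, partner A has given up 0.44 e of charge at the transition state, and partner B has taken up 0.44 e of charge at the transition state.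

Which pairing of frontier orbitals sits closer? The gap from the HOMO of partner A to the LUMO of partner B, 4.6 eV, is smaller than the gap from the HOMO of partner B to the LUMO of partner A, 7.3 eV.

What does reaching the saddle point cost each partner? The electronic distortion energy of partner B at B3LYP-D3(BJ)/ma-def2-SVP (with p functions on hydrogen) in a conductor-like polarizable continuum model of acetonitrile, 26.1 kcal/mol, is larger than that of partner A, 1.8 kcal/mol.

The step as a whole comes with a reaction energy in free energy (harmonic, 1 M) between the minima at the two ends of the path at B3LYP-D3(BJ)/ma-def2-SVP (with p functions on hydrogen) in a conductor-like polarizable continuum model of acetonitrile that comes to -3.0 kcal/mol. Last comes the climb itself, where the calculation gives a barrier of 15.7 kcal/mol in free energy (harmonic, 1 M) above the complex of the two partners at B3LYP-D3(BJ)/ma-def2-SVP (with p functions on hydrogen) in a conductor-like polarizable continuum model of acetonitrile. The blind forecast of 18.0 kcal/mol for the barrier in free energy (harmonic, 1 M) above the complex of the two partners at B3LYP-D3(BJ)/ma-def2-SVP (with p functions on hydrogen) in a conductor-like polarizable continuum model of acetonitrile was 2.3 kcal/mol too high. On the same geometries the more reliable ωB97M-V/def2-TZVP puts this step's barrier 7.8 kcal/mol higher than B3LYP-D3(BJ)/ma-def2-SVP does.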